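`C=[C:1]([NH:9][C:2]#N)[N:8](C)N`

In the ring of four reacting atoms at the saddle point, C1, N9, C2 and N8, which bonds change, and how large is the barrier of the step? The step as drawn is `C=[C:1]([NH:9][C:2]#N)[N:8](C)N>>C[N:8](N)[C:2]#N.C=[C:1]=[NH:9]`. The steps of one class all share one pattern of changing bonds between the same elements; in this step a carbon-nitrogen bond forms, two carbon-nitrogen bonds break and a carbon-nitrogen single bond becomes a double bond; the members are steps that start from one molecule, taken from a public data set and computed anew. For the class it counts which bonds change and which of them share an atom, nothing else in the molecule; no member has more than 10 non-hydrogen atoms.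

The reactant `C=[C:1]([NH:9][C:2]#N)[N:8](C)N` is a single open-chain molecule built around C1. C1 bears a methylene end through a carbon-carbon double bond and two nitrogen atoms through single bonds, N9 and N8. N9 bears one hydrogen and the cyano group, whose carbon is C2, triply bonded to a terminal nitrogen atom. N8 bears a methyl group and an amino group, and the reactant has no bond between N8 and C2. N8-C2 forms and N9-C2 breaks: the cyano group changes its nitrogen. N8-C1 breaks, and this parts the one molecule into two. N9-C1 rises to a double bond. In `C[N:8](N)[C:2]#N` the new N8-C2 bond gives N8 the cyano group beside its methyl and amino groups. In `C=[C:1]=[NH:9]` C1 bears two double bonds, one to the methylene carbon and the new one to N9, and N9 bears one hydrogen.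

Measured from the minimum at the reactant end of the path, the two barriers share one level, B3LYP-D3(BJ)/def2-SVP, which also gave geometries and harmonic frequencies; the gas counts as ideal, 1 atm, 298.15 K; in this class one molecule passes through the saddle point. From electronic to Gibbs free energy a barrier adds three changes: zero-point energy, thermal enthalpy, and entropy times minus the temperature. In free energy the barrier of this step reads 60.7 kcal/mol, in electronic energy 61.8 kcal/mol: they differ by the correction, -1.1 kcal/mol. Counted over 156 of the class's steps, the correction has a median of -1.9 kcal/mol; the middle four fifths reach from -3.6 kcal/mol to -0.6 kcal/mol; the step told here lies inside that range. With 1.9 kcal/mol taken off, the electronic barrier met the barrier in free energy within 1.7 kcal/mol in at least four of five counted steps; the same serves for a further step of the class. 61.8 kcal/mol less 1.9 kcal/mol leaves 59.9 kcal/mol; computed: 60.7 kcal/mol; the gap, 0.8 kcal/mol, lies inside the margin.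

How often such an estimate holds was counted on some computed cases of the class; for further cases it may hold less often.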